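`FC(F)(F)[CH2:2]/[C:4](F)=[CH:10]\[CH:8]=[CH:5]/[CH:6]=[CH2:11]`

Let us look at the chain as drawn. C2 carries the trifluoromethyl group and H2, and its neighbour C4 carries a fluorine. At the other end of the chain, C11 is a methylene end bonded to C6. We write the step on the board as `FC(F)(F)[CH2:2]/[C:4](F)=[CH:10]\[CH:8]=[CH:5]/[CH:6]=[CH2:11]>>FC(F)(F)/[CH:2]=[C:4](F)/[CH:10]=[CH:8]\[CH:5]=[CH:6]/[CH3:11]`.

The step drawn here, read from left to right, is a [1,7]-sigmatropic hydrogen shift.

Reading the drawing, we see that the H2-C2 bond breaks and the H2-C11 bond forms. C4-C10, C8-C5 and C6-C11 drop to single bonds, while C2-C4, C10-C8 and C5-C6 rise to double bonds.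

What would someone with only these structures make of it? The forecaster pictured the chain coiling as H2 stretches between two distant carbons. The fluorine substituents should lower the climb only slightly from that of the unsubstituted parent. For the balance between the two ends, the forecaster reasoned that C11 would turn from a methylene end into a methyl group. A monosubstituted alkene would then become an internal disubstituted one, and that change should be stabilising. A trifluoromethyl group directly on the new double bond should be only mildly favourable. The forecaster concluded that the reaction should be exothermic.

Now we can ask how high the climb is. Energies are given in electronic energy at ωB97M-V/def2-TZVP//B3LYP-D3(BJ)/def2-SVP in the gas phase, unless something else is named, and a barrier is counted from the reactant at its lowest located minimum. The calculation finds a barrier in electronic energy above the reactant at its lowest located minimum at ωB97M-V/def2-TZVP//B3LYP-D3(BJ)/def2-SVP in the gas phase that comes to 30.1 kcal/mol. The blind forecast of 24.0 kcal/mol for the barrier in electronic energy above the reactant at its lowest located minimum at ωB97M-V/def2-TZVP//B3LYP-D3(BJ)/def2-SVP in the gas phase came out 6.1 kcal/mol too low.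

Let us stay with this saddle point and change the kind of energy, one step at a time. Our next entry is a barrier in electronic energy with zero-point energy above the reactant at its lowest located minimum at ωB97M-V/def2-TZVP//B3LYP-D3(BJ)/def2-SVP in the gas phase that comes to 27.3 kcal/mol.

The enthalpy of activation is the enthalpy difference between the saddle point and the reactant: the electronic energy difference corrected by zero-point and thermal contributions. For this step we write down a barrier in enthalpy above the reactant at its lowest located minimum at ωB97M-V/def2-TZVP//B3LYP-D3(BJ)/def2-SVP in the gas phase that comes to 26.5 kcal/mol.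

Free energy comes next, and the board gets a barrier in free energy (harmonic, 1 atm) above the reactant at its lowest located minimum at ωB97M-V/def2-TZVP//B3LYP-D3(BJ)/def2-SVP in the gas phase that comes to 29.3 kcal/mol. Treating the low modes after Grimme brings us to a barrier in free energy (low modes after Grimme, 1 atm) above the reactant at its lowest located minimum at ωB97M-V/def2-TZVP//B3LYP-D3(BJ)/def2-SVP in the gas phase that comes to 28.5 kcal/mol. Switching the standard state, we write a barrier in free energy (harmonic, 1 M) above the reactant at its lowest located minimum at ωB97M-V/def2-TZVP//B3LYP-D3(BJ)/def2-SVP in the gas phase that comes to 29.3 kcal/mol. The same switch with the Grimme treatment gives a barrier in free energy (low modes after Grimme, 1 M) above the reactant at its lowest located minimum at ωB97M-V/def2-TZVP//B3LYP-D3(BJ)/def2-SVP in the gas phase that comes to 28.5 kcal/mol.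

Now we keep the geometries and change the method that supplies the energies. On the geometries optimised at B3LYP-D3(BJ)/def2-SVP, the saddle point's and those of the minima on both sides, the barrier in electronic energy above the reactant at its lowest located minimum in the gas phase comes to 23.2 kcal/mol at B3LYP-D3(BJ)/def2-SVP, 26.3 kcal/mol at B3LYP/6-31G(d), 29.3 kcal/mol at M06-2X/def2-TZVP and 30.1 kcal/mol at ωB97M-V/def2-TZVP. In electronic energy in the gas phase, the change from B3LYP-D3(BJ)/def2-SVP to B3LYP/6-31G(d)//B3LYP-D3(BJ)/def2-SVP raises the barrier, counted from the reactant at its lowest located minimum, by 3.1 kcal/mol. In electronic energy in the gas phase, the change from B3LYP-D3(BJ)/def2-SVP to M06-2X/def2-TZVP//B3LYP-D3(BJ)/def2-SVP raises the barrier, counted from the reactant at its lowest located minimum, by 6.1 kcal/mol.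

Where does the step lead? The path ends with a 0.7 kcal/mol reaction energy in electronic energy between the minima at the two ends of the path at ωB97M-V/def2-TZVP//B3LYP-D3(BJ)/def2-SVP in the gas phase. We also note a -0.2 kcal/mol reaction energy in electronic energy between the minima at the two ends of the path at B3LYP-D3(BJ)/def2-SVP in the gas phase. Our last entry is a 3.7 kcal/mol reaction energy in electronic energy between the separate, relaxed molecules of the two sides at ωB97M-V/def2-TZVP//B3LYP-D3(BJ)/def2-SVP in the gas phase. The blind forecast of -4.0 kcal/mol for the reaction energy in electronic energy between the separate, relaxed molecules of the two sides at ωB97M-V/def2-TZVP//B3LYP-D3(BJ)/def2-SVP in the gas phase came out 7.7 kcal/mol too low.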